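The bonds to be made in `O=C(C(F)(F)F)[C:5](COC/[CH:7]=[CH:8]/[CH:9]=[CH2:6])=[CH2:2]>>O=C(C(F)(F)F)[C@@:5]12COC[C@@H:7]1[CH:8]=[CH:9][CH2:6][CH2:2]2` are C6-C2 and C7-C5. C2-C5 drops to a single bond, C6-C9 drops to a single bond, and C8-C7 drops to a single bond. As drawn, from left to right, this step is an intramolecular Diels-Alder reaction. The reactant is an open-chain ether. One arm on its oxygen is a methylene group joined to C7, the inner end of a diene whose four carbons run C7, C8, C9, C6. C6 is a terminal methylene carbon, and the double bond at C7 is drawn trans. The other arm on the oxygen is a methylene group joined to C5, an alkene carbon that also carries a carbonyl group, and the carbonyl carbon bears a trifluoromethyl group. C2 is the terminal methylene carbon of this alkene. The product is a bicyclic ether in which C9-C8 rises to a double bond, the one carbon-carbon double bond on that side. A six-membered carbon ring runs C5, C7, C8, C9, C6, C2. A five-membered ring runs C5, C7, a methylene carbon, the oxygen and a second methylene carbon, and the two rings share the new bond C7-C5. In the product, C5 is bonded to C2, C7, the carbonyl carbon and a methylene carbon, and C7 is bonded to C5, C8, a methylene carbon and one hydrogen. Reaction energies are differences between the reactant and the product, each at its lowest located minimum; both levels are run on one set of geometries, from B3LYP-D3(BJ)/def2-SVP; the comparison is of electronic energies in the gas phase. At B3LYP-D3(BJ)/def2-SVP this step's reaction energy is -34.1 kcal/mol; at ωB97M-V/def2-TZVP it is -37.4 kcal/mol; the shift is -3.3 kcal/mol. Among the 360 steps counted for this class, the median shift is -3.7 kcal/mol, with eight of ten between -4.9 kcal/mol and -2.0 kcal/mol; this step, one of those counted, lies inside that span. On a further step of the class, the class's rule gives its reaction energy at ωB97M-V/def2-TZVP as the one at B3LYP-D3(BJ)/def2-SVP less 3.7 kcal/mol, with a margin of 1.7 kcal/mol, that span's farthest reach from its median; that margin is on the change of level alone. On this step: -34.1 kcal/mol less 3.7 kcal/mol gives -37.8 kcal/mol, where ωB97M-V/def2-TZVP gives -37.4 kcal/mol; the difference, 0.4 kcal/mol, is inside the margin.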